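`C/[N:1]=[N+:3](\C)[N-:4]C(=O)C(F)(F)F.CC[C:5]#[CH:7]`

Both reactions share the same alkyne, `C#CCC`, and the same chain of three nitrogen atoms, N1, N3 and N4, with a methyl group on N1 and another on N3. The trifluoroacetyl member, drawn with labels, is `C/[N:1]=[N+:3](\C)[N-:4]C(=O)C(F)(F)F.CC[C:5]#[CH:7]>>CC[C:5]1=[CH:7][N:1](C)[N:3](C)[N:4]1C(=O)C(F)(F)F`. In both members N1 bonds to the terminal carbon C7, and N4 bonds to C5, the carbon that bears the ethyl group. N1-C7 and N4-C5 form, and a ring of five atoms closes, made of N1, N3, N4, C5 and C7.

What differs between the two reactions? The group on N4: trifluoroacetyl in `C/[N:1]=[N+:3](\C)[N-:4]C(=O)C(F)(F)F`, acetyl in `C/[N:1]=[N+:3](\C)[N-:4]C(C)=O`. N4 is an atom that takes on a new bond, and the carbonyl carbon of the group is bonded straight to it. The change therefore stands on a reacting atom. The three fluorine atoms of the trifluoroacetyl group sit on the carbon beyond the carbonyl carbon, where the acetyl group has three hydrogens.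

How high is the barrier with each group? In what follows, energies are given in electronic energy at ωB97M-V/def2-TZVP//B3LYP-D3(BJ)/def2-SVP in the gas phase, unless something else is named, and a barrier is counted from the separated molecules. With these two groups on N4, going from the trifluoroacetyl member to the acetyl member lowers the barrier in electronic energy above the separated molecules at ωB97M-V/def2-TZVP//B3LYP-D3(BJ)/def2-SVP in the gas phase by 1.2 kcal/mol, from 12.1 kcal/mol to 10.9 kcal/mol.

How long is N4-C5, the new bond at the atom that carries the change? N4-C5 at the transition state of the trifluoroacetyl member, 2.27 Å, is shorter than that bond at the transition state of the acetyl member, 2.31 Å.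

How do the two new bonds stand against each other within each member? N1-C7 at the transition state of the trifluoroacetyl member, 2.06 Å, is shorter than N4-C5, 2.27 Å, and N1-C7 at the transition state of the acetyl member, 2.07 Å, is shorter than N4-C5, 2.31 Å.

N1 lies at the other end of the chain, two bonds from N4 through N3. What of N1-C7 across the pair, and of how far the bond orders have moved? For these, bond orders are Wiberg bond orders in the IAO basis, at B3LYP-D3(BJ)/def2-SVP. The two members are about the same in the N1-C7 distance, the mean share of their change in bond order that the two forming bonds have made and the synchronicity, all at the transition state. As for the place of the saddle point on the path, the transition state is early in both members.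

Where does each step end, with the ring closed and both new bonds made? The reaction energy in electronic energy between the separate, relaxed molecules of the two sides at ωB97M-V/def2-TZVP//B3LYP-D3(BJ)/def2-SVP in the gas phase for the trifluoroacetyl member, -62.7 kcal/mol, is higher than that for the acetyl member, -64.8 kcal/mol.

How far does the gap between the barriers hang on the method? For the method behind the geometries, the barrier in electronic energy above the separated molecules at B3LYP-D3(BJ)/def2-SVP in the gas phase for the trifluoroacetyl member, 5.4 kcal/mol, is higher than that for the acetyl member, 4.3 kcal/mol.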